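For the step `C1CCC[N:6](CC(=O)N(C)c2ccc(cc2)Sc2ccccc2)C1.[CH3:7][Br:1]>>C(C(N(c1ccc(Sc2ccccc2)cc1)C)=O)[N+:6]1([CH3:7])CCCCC1.[Br-:1]`, how high does the barrier lie, and how long are N6-C7 and C7-Br1 at the saddle?

Seeing the structures, the forecaster reasoned that the neutral ring nitrogen N6 would attack the methyl carbon C7 and expel bromide. It reasoned that two neutral molecules would become an ammonium ion and a bromide ion. The forecaster argued that only the molecule itself could stabilise this charge separation, so the transition state should be late and strongly polar. It judged that N6 should offer a fairly accessible lone pair and alkyl groups that would stabilise positive charge well. The amide-bearing methylene was thought to withdraw some electron density and to lower the nucleophilicity slightly. The forecaster assumed that the large polarisable substrate would offset part of this. It expected the amide carbonyl dipole to sit favourably near the developing positive charge. The ring and methylene hydrogens could interact with the growing negative charge on bromine. Bromide should be a good leaving group, and the methyl carbon should be unhindered. The forecaster inferred its barrier from these points. For the lengths, it expected substantial charge transfer to bromine to stretch C7-Br1. The forecaster expected N6-C7 to stay clearly longer than in the product and to be well developed.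

What happens here is a displacement of halide from an alkyl halide by a tertiary amine. Two bonds change: N6-C7 forms and C7-Br1 breaks.

Both geometries and energies stem from OrbMol v2, a neural network potential. The measure is gas-phase electronic energy, from the isolated molecules, save where noted.

Now the height of the climb. The calculation finds a 17.3 kcal/mol barrier. The blind guess of 11.0 kcal/mol for the barrier lies 6.3 kcal/mol under the calculated value. One starting conformer lies behind the barrier.

Next comes the geometry of the reacting centre. In the optimised structure the three reacting atoms stand at an angle N6-C7-Br1 of 178° at the saddle point. GFN2-xTB yielded both the charges and the Wiberg bond orders. The two changing bonds carry an N6-C7 bond order of 0.33 in the transition state and a C7-Br1 bond order of 0.62. By these bond orders, the transition state lies earlier than the late one that the forecaster expected.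

The bromomethane side of the step has C7-Br1 measuring 1.94 Å at the path's reactant end and C7-Br1 at 2.40 Å at the transition state. The guess of 2.47 Å for C7-Br1 is 0.07 Å longer than the calculated value.

For the other bond, the computed structures give N6-C7 at 1.50 Å at the path's end and N6-C7 at 2.03 Å at the saddle. The forecast of 2.08 Å for N6-C7 is 0.05 Å longer than the calculated value. The potential approximates ωB97M-V in def2-TZVPD.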